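Let us begin with the bonds that have to be made and broken between the labelled atoms, and you can read them from the reaction as drawn: `c1coc([C@@H:5]2[CH:4]=[CH:6][O:7]2)n1>>c1coc(/[CH:5]=[CH:4]/[CH:6]=[O:7])n1`. The step drawn here, read from left to right, is a four-electron ring opening of a 2H-oxete.

Which bond breaks? O7-C5, the single bond that joins the ring oxygen to the saturated ring carbon. Does any bond form between atoms that were apart? None does: the step joins no fresh pair of atoms, and the remaining changes lie on bonds that are already there. O7-C6 rises to a double bond. C4-C5 rises to a double bond as well. C6-C4 drops to a single bond.

Now, what do you see in the reactant? You see a four-membered ring made of C5, C4, C6 and O7. C4 and C6 carry the double bond of that ring, and each of them bears one hydrogen. O7 bridges C6 and C5. C5 is the saturated ring atom, a stereocentre as drawn, and it bears one hydrogen and the substituent.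

And what is that substituent? It is an oxazole, a five-membered ring with one oxygen and one nitrogen, joined to C5 through the carbon that stands between those two heteroatoms. No bond of the oxazole stands among the changes.

What is new in the product? The four-membered ring has opened to a chain. O7 is the carbonyl oxygen of an aldehyde at C6, and C4-C5 is an alkene, drawn trans, with the oxazole on C5.

The geometries come from B3LYP-D3(BJ)/def2-SVP; the barriers, electronic energies in the gas phase, count from the reactant at its lowest located minimum. -1.7 kcal/mol: by so much this step's barrier moves from B3LYP-D3(BJ)/def2-SVP, 18.0 kcal/mol, to B3LYP-D3(BJ)/def2-TZVP, 16.3 kcal/mol. Its class, 206 steps computed alike, has a median of -1.8 kcal/mol for that change, with eight of ten from -2.4 kcal/mol to -1.3 kcal/mol: this step lies inside that span. A next step of this class computed alike: its barrier at B3LYP-D3(BJ)/def2-SVP plus the class's median, give or take 0.6 kcal/mol, is what to expect at B3LYP-D3(BJ)/def2-TZVP: it held in eight of ten or more of these steps. Tried on this step: 16.2 kcal/mol expected, 16.3 kcal/mol found at B3LYP-D3(BJ)/def2-TZVP: off by 0.1 kcal/mol, inside the allowance.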